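The bonds to account for in `CCC[C@:2]1([Se@@:8](C)=[O:3])CCC[CH2:6]1>>CCC[C:2]1=[CH:6]CCC1.C[Se:8][OH:3]`: H6-O3 forms, H6-C6 breaks and C2-Se8 breaks.

As drawn, from left to right, this step is a selenoxide syn elimination.

The reactant, `CCCC1([Se@@](C)=O)CCCC1`, is a single molecule built on a five-membered carbon ring. C2 is a ring carbon with no hydrogen on it; its four partners are two ring carbons, a propyl chain and Se8. Se8 carries a methyl group and O3, and the selenium-oxygen bond is drawn double. C6 is a ring neighbour of C2, a methylene carbon with two hydrogens, and H6 is one of them. Both C2 and Se8 carry a stereo mark in the drawing of the reactant.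

Two molecules stand on the product side. H6 passes from C6 to O3, and the selenium-oxygen bond is drawn single there. With C2-Se8 gone, the selenium unit leaves the ring as `C[Se]O`, a small molecule with a methyl group and a hydroxyl group on selenium. The other product is `CCC[C:2]1=[CH:6]CCC1`, a cyclopentene. C6-C2 rises to a double bond, with the propyl chain on C2 and one hydrogen on C6. Neither product carries a stereo mark.

Reaction energies are differences between the separate, relaxed molecules of the two sides; electronic energies in the gas phase are used throughout; both levels are run on one set of geometries, from B3LYP-D3(BJ)/def2-SVP. This step's reaction energy reads -9.2 kcal/mol at B3LYP/def2-SVP and 1.2 kcal/mol at B3LYP-D3(BJ)/def2-SVP; the shift is +10.4 kcal/mol; the reaction energy's sign turns between the two levels. Within the class, over 99 counted steps, shifts run from +6.4 kcal/mol to +11.7 kcal/mol in eight cases of ten, with a median of +8.2 kcal/mol; this step is among those counted and lies inside that span. On a further step of the class, the estimate of the reaction energy at B3LYP-D3(BJ)/def2-SVP is the value at B3LYP/def2-SVP plus 8.2 kcal/mol, allowing 3.5 kcal/mol, that span's farthest reach from its median; the margin tells how well the one level can stand in for the other in this class, not how accurate either is. Applied to this step, the rule turns -9.2 kcal/mol into -1.0 kcal/mol (plus 8.2 kcal/mol); the calculation at B3LYP-D3(BJ)/def2-SVP has 1.2 kcal/mol; the two values lie 2.2 kcal/mol apart, inside the margin.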